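Two ketenes, `O=[C:8]=[CH:9]F` in the fluoro member and `O=[C:8]=[CH:9]Cl` in the chloro member, add to the same aldehyde, `COc1ccccc1[CH:3]=[O:4]`. Its carbonyl carbon C3 carries an aryl ring with a methoxy group in the ortho position. The one change is the halogen on C9, the terminal ketene carbon, and C9 is itself a reacting atom. Two bonds form in the same step: C9-C3 and C8-O4, where C8 is the central ketene carbon next to the halogen-bearing atom. C3-O4 drops to a single bond, and C9-C8 drops to a single bond. The product is a lactone with a ring of four atoms.

From the structures, one would expect a lopsided addition in which the oxygen attacks C8 while negative character gathers on C9. Both halogens were expected to make C8 more electrophilic. The forecaster argued that fluorine would donate its lone pairs into the ketene and blunt C8, while chlorine would donate far more weakly. It reasoned that chlorine would spread the negative charge at C9 through its size and polarizability, whereas the tight lone pairs of fluorine would repel that charge. The forecaster concluded that the chloro member would have the lower barrier, and that the two barriers would stand apart by a definite gap.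

What follows is electronic energy at ωB97M-V/def2-TZVP on geometries from B3LYP-D3(BJ)/def2-SVP in the gas phase wherever nothing else is named, with each barrier counted from the separated molecules. The blind forecast that the chloro member would have the lower barrier does not hold: the barrier in electronic energy above the separated molecules at ωB97M-V/def2-TZVP//B3LYP-D3(BJ)/def2-SVP in the gas phase for the chloro member, 13.0 kcal/mol, is higher than that for the fluoro member, 8.1 kcal/mol. As for the margin, the blind forecast of 2.0 kcal/mol for the gap by which the chloro member would lie below the other, both barriers taken in electronic energy above the separated molecules at ωB97M-V/def2-TZVP//B3LYP-D3(BJ)/def2-SVP in the gas phase, came out 6.9 kcal/mol too large. Between the two ketenes, the barrier in electronic energy above the separated molecules at ωB97M-V/def2-TZVP//B3LYP-D3(BJ)/def2-SVP in the gas phase of the chloro member lies 4.9 kcal/mol above that of the fluoro member. A second pair of barriers comes from the level of the geometries: the barrier in electronic energy above the separated molecules at B3LYP-D3(BJ)/def2-SVP in the gas phase for the fluoro member, 2.9 kcal/mol, is lower than that for the chloro member, 6.5 kcal/mol.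

The transition states come next. The charges are IAO charges and the bond orders are of Wiberg's kind, in the IAO basis, at B3LYP-D3(BJ)/def2-SVP. The inspection begins at C9-C3, the bond on the carbon that bears the halogen. The two members are about the same in the share of its change in bond order that C9-C3 has made and the charge on C3, all at the transition state. On C9 itself, the charge on C9 at the transition state of the fluoro member, -0.06 e, is more positive than that at the transition state of the chloro member, -0.35 e.

The other forming bond is C8-O4. The share of its change in bond order that C8-O4 has made at the transition state of the chloro member, 57%, is larger than that at the transition state of the fluoro member, 42%. Within each member, C8-O4 is further along than C9-C3 at the transition state of the fluoro member, and at the transition state of the chloro member, C8-O4 is further along than C9-C3. At the two ends of this bond, the charge on C8 at the transition state of the chloro member, 0.43 e, is more positive than that at the transition state of the fluoro member, 0.39 e, and the charge on O4 at the transition state of the fluoro member, -0.33 e, is more negative than that at the transition state of the chloro member, -0.30 e. Along the path as a whole, the transition state is early in both members. The step ends in the lactone: the reaction energy in electronic energy between the separate, relaxed molecules of the two sides at ωB97M-V/def2-TZVP//B3LYP-D3(BJ)/def2-SVP in the gas phase for the fluoro member, -43.9 kcal/mol, is lower than that for the chloro member, -37.1 kcal/mol.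

Does the barrier go along with how far C8-O4 has come at the transition state?

In this pair the lower barrier in electronic energy above the separated molecules at ωB97M-V/def2-TZVP//B3LYP-D3(BJ)/def2-SVP in the gas phase goes with the smaller share of its change in bond order that C8-O4 has made at the transition state.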